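Read this drawing with me, and start from what sits on and next to the reacting atoms: `COC(=O)[C:11]1=[CH:2][C@H:7]2[CH2:8][CH2:9][C@@H:3]1[C:6](C#N)=[C:10]2C#N>>COC(=O)[c:11]1[cH:2][cH:7][c:10](C#N)[c:6](C#N)[cH:3]1.[CH2:8]=[CH2:9]`. The step drawn here, read from left to right, is a retro-Diels-Alder loss of an alkene from a bicyclooctadiene to an arene.

Which atoms are those? C7-C8 and C3-C9 break. C7 and C3 are the bridgeheads of the reactant, and each carries one hydrogen. C8 and C9 are methylene carbons, joined to each other by a single bond, and they form one of three bridges of two carbons between the bridgeheads. What do you find in the other two bridges? Each holds a carbon-carbon double bond. One bridge runs from C7 through C2 and C11 to C3, with a hydrogen on C2 and the methyl ester on C11. The other runs from C7 through C10 and C6 to C3, with a cyano group on each of C10 and C6. Each bridgehead therefore has, beside it, a carbon that bears a group: C11 or C6 for C3, and C10 for C7.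

Leave out the methylene bridge and you see a ring of six carbons. What stands on the right of the arrow? You find two molecules. One is ethene, built from C8 and C9: C8-C9 rises to a double bond. The other is a benzene ring built from those six carbons, a methyl benzoate with cyano groups on the adjacent carbons C6 and C10. Is any bond new between atoms that were apart? None is. On the product side, C7 and C3 each have two carbon neighbours.

Reaction energies are differences between the separate, relaxed molecules of the two sides; electronic energies in the gas phase are used throughout; one set of geometries, optimised at B3LYP-D3(BJ)/def2-SVP, serves both levels. The reaction energy of this step is 5.0 kcal/mol at B3LYP-D3(BJ)/def2-SVP, 7.6 kcal/mol at ωB97M-V/def2-TZVP: the reaction energy shifts by +2.6 kcal/mol. In this class, with 149 steps counted, the median shift is +3.6 kcal/mol, with eight of ten between +2.4 kcal/mol and +5.3 kcal/mol; this step, one of those counted, lies inside that span. On a further step of the class, the reaction energy at ωB97M-V/def2-TZVP is estimated as the one at B3LYP-D3(BJ)/def2-SVP plus 3.6 kcal/mol, with a margin of 1.7 kcal/mol (how far the span above reaches from its median); the margin tells how well the one level can stand in for the other in this class, not how accurate either is. On this step: 5.0 kcal/mol plus 3.6 kcal/mol gives 8.6 kcal/mol; at ωB97M-V/def2-TZVP the calculation gives 7.6 kcal/mol, a gap of 1.0 kcal/mol, inside the margin.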